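Question: for the shift of the dimethylamino group in `CN(C)[C@H](N)/C=C\O` to give `CN(C)[C@H](O)/C=C/N`, say where the transition state lies on the path, in what sequence the bonds change, and what the climb costs.

Start with what the drawn structures show. The labelled reaction is `C[N:3](C)[C@H:6](N)/[CH:2]=[CH:4]\O>>C[N:3](C)[C@H:4](O)/[CH:2]=[CH:6]/N`. N3 is the nitrogen of a dimethylamino group and is bonded to C6, a saturated carbon that also bears a free amino group. C6 is joined to C2, and C2 is doubly bonded to C4, which bears a hydroxyl group. In the product N3 sits on C4, which has kept its hydroxyl group, and the double bond stands between C2 and C6, which has kept its amino group. So N3-C4 forms and C6-N3 breaks, while C4-C2 drops to a single bond and C6-C2 rises to a double bond. The reacting atoms N3, C6, C2 and C4 form a ring of four atoms at the transition state.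

What would one expect from these structures alone? The forecaster reasoned that the lone pair of the amino group on C6 could push toward that carbon as the old bond to N3 stretches, so that the departure of N3 should be assisted. The forecaster thought that the attack of N3 on C4 could only be productive once the three-carbon chain had been polarised by partial cleavage at C6. It therefore expected C6-N3 to change before N3-C4, and it expected the path to run in two stages. The forecaster judged the two isomers to be close in energy, so the transition state should be central. The forecaster argued that charge separation without a surrounding medium should be costly and that the geometry of the shift should be awkward, and from this it guessed its value for the barrier.

Now follow the calculated path from the reactant end. Two conventions come in front of the numbers: barriers are counted from the minimum at the reactant end of the path; unless something else is named they are given in electronic energy, in the gas phase, at B3LYP-D3(BJ)/def2-SVP; and by bond order is meant the Wiberg bond order in the IAO basis, by charge the IAO charge. At the start of the stretch the things to look at are the distance from N3 to C4 and the state of the old bond at C6: 1% into the stretch of the path in which the bonds change, the electronic energy at B3LYP-D3(BJ)/def2-SVP in the gas phase stands at 48.1 kcal/mol above the minimum at the reactant end of the path; N3-C4 is 2.31 Å long (bond order 0.08), C6-N3 is 1.55 Å long (0.89).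

Where on this stretch does the top of the path stand? In the calculation, the transition state lies at 33% of the stretch of the path in which the bonds change. On its position, the blind forecast that the transition state would be central does not hold: judged by how far the bond changes have come, the transition state is early. There, N3-C4 is further along than C6-N3 at the transition state. The sequence of the two bonds to N3: the blind forecast that C6-N3 would change before N3-C4 along the path does not hold: along the path C6-N3 lags behind N3-C4. The forecast that the path would run in two stages does not hold: the path has a single stage.

How high is the top? The path passes over a barrier of 64.9 kcal/mol in electronic energy above the minimum at the reactant end of the path at B3LYP-D3(BJ)/def2-SVP in the gas phase. A single-point energy on the same geometries yields a barrier of 62.7 kcal/mol in electronic energy above the minimum at the reactant end of the path at ωB97M-V/def2-TZVP//B3LYP-D3(BJ)/def2-SVP in the gas phase. As for the height, the blind forecast of 38.0 kcal/mol for the barrier in electronic energy above the minimum at the reactant end of the path at B3LYP-D3(BJ)/def2-SVP in the gas phase was 26.9 kcal/mol too low.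

What remains is the product end of the stretch, where the same two distances from N3 are to be read again: 98% into the stretch of the path in which the bonds change, the electronic energy at B3LYP-D3(BJ)/def2-SVP in the gas phase stands at 42.3 kcal/mol above the minimum at the reactant end of the path; N3-C4 is 1.50 Å long (bond order 0.92), C6-N3 is 2.35 Å long (0.04).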